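`[CH:7]#[N+:8][NH-:3].Fc1cccc([C:6]#[CH:2])c1>>Fc1cccc(-[c:6]2[cH:7][n:8][nH:3][cH:2]2)c1`

`[CH:7]#[N+:8][NH-:3].Fc1c(F)c(F)c([C:6]#[CH:2])c(F)c1F>>Fc1c(F)c(F)c(-[c:6]2[cH:7][n:8][nH:3][cH:2]2)c(F)c1F`

As drawn, from left to right, either reaction is a 1,3-dipolar cycloaddition of a nitrile imine to an alkyne.

One thing differs between the two structures: the aryl ring on C6. In the 3-fluorophenyl member it carries a single fluorine, meta to the ring carbon that holds C6; in the pentafluorophenyl member all five remaining ring positions hold fluorine. The nitrile imine is the same molecule in both: a chain of three atoms, C7, N8 and N3, with a hydrogen on C7 and one on N3, a formal plus charge on N8 and a formal minus charge on N3. C7-N8 is drawn as a triple bond and N8-N3 as a single bond. The alkyne is terminal in both: C2 holds a hydrogen, C6 holds the aryl ring, and C6-C2 is drawn as a triple bond. Two bonds form, C7-C6 and N3-C2, and no bond breaks. The new bonds tie the ends of the chain to the two alkyne carbons. The group that varies sits directly on C6, one of the four atoms that take a new bond; its fluorines stand further off, on the aryl ring. Each product is a pyrazole: a ring of five atoms, C6, C7, N8, N3 and C2, with the hydrogen still on N3 and the aryl ring still on C6.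

The two barriers have the same kind of zero: the separated molecules; all barriers here are electronic energies from one level, B3LYP-D3(BJ)/def2-SVP; no structure is optimised anew in the solvent model: the geometries are the gas-phase ones; two barriers that lie 1.0 kcal/mol or less apart count as too close to call. In the gas phase, the 3-fluorophenyl member has a barrier of 6.9 kcal/mol and the pentafluorophenyl member one of 5.2 kcal/mol; the gap is 1.7 kcal/mol, and the lower barrier is the pentafluorophenyl member's. In a conductor-like polarizable continuum model of toluene the calculation gives 8.1 kcal/mol for the 3-fluorophenyl member and 6.4 kcal/mol for the pentafluorophenyl member, a gap of 1.7 kcal/mol with the pentafluorophenyl member as the lower. Going from the gas phase to the conductor-like model of toluene, the barrier of the 3-fluorophenyl member moves by +1.2 kcal/mol, that of the pentafluorophenyl member by +1.2 kcal/mol; the gap, the pentafluorophenyl member's barrier less the 3-fluorophenyl member's, stays at -1.7 kcal/mol: unchanged to the tenth. With 107 pairs of 111 reactions of this class counted, 1.2 kcal/mol is the median size of a barrier's move and 0.2 kcal/mol that of a gap's; eight of ten gaps move by 0.4 kcal/mol or less; of the 50 pairs with a called gap in the gas phase the order is the same in the conductor-like model of toluene for 47, the other way round for none and too close to call for 3; this pair is among those counted. With a further pair of the class in view, carry the gap over from the gas phase to the conductor-like model of toluene unchanged and allow 0.4 kcal/mol, which covers eight cases of ten; against a gap's 0.2 kcal/mol, a barrier's own median move is 1.2 kcal/mol: twice as much or more; how true the continuum model is lies outside these numbers. The gap of this pair moves by 0.0 kcal/mol, which lies within the 0.4 kcal/mol that covers eight cases of ten; the pentafluorophenyl member has the lower barrier in the gas phase and in the conductor-like model of toluene alike: the order holds.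

How often such an estimate holds was counted on some computed cases of the class; for further cases it may hold less often.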